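Two trifluoromethyl groups sit on the reacting carbons of the step drawn as `FC(F)(F)[C:5]([CH+]/[CH:7]=[CH:4]/C(F)(F)F)=[CH2:8]>>FC(F)(F)[C+:5]1C=[CH:7][C@@H:4](C(F)(F)F)[CH2:8]1`: one on C5, the other on C4. The step drawn here, read from left to right, is a 4 pi electrocyclic ring closure of a pentadienyl cation.

The reactant is an open chain of five carbons that carries one positive charge and has no ring. Its two ends are C8 and C4. C8 is a methylene end, bearing two hydrogens and double-bonded to C5. C4 bears one hydrogen besides its trifluoromethyl group and is double-bonded to C7. Between C5 and C7 stands a methine carbon without a label, joined to each of them by a single bond, and the formal charge is drawn on that carbon. C5, with its trifluoromethyl group, is bonded directly to the charged carbon; C4, with the other trifluoromethyl group, is separated from it by C7. The C7-C4 double bond is drawn trans, with the trifluoromethyl group on C4 across it from the charged carbon.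

C8-C4 is the one bond that forms, and it joins the two ends of the chain. C8-C5 drops to a single bond, and C7-C4 drops to a single bond. The product is a five-membered carbon ring. In it the formal charge is drawn on C5, which still bears its trifluoromethyl group; C4 is a stereocentre bearing hydrogen and trifluoromethyl; C8 is a ring methylene between C4 and C5; and a double bond is drawn between C7 and the carbon that carried the charge in the reactant.

Both barriers are electronic energies in the gas phase, counted from the reactant at its lowest located minimum, on geometries from B3LYP-D3(BJ)/def2-SVP. Between B3LYP/def2-SVP and B3LYP-D3(BJ)/def2-SVP this step's barrier moves by -1.7 kcal/mol: from 15.0 kcal/mol to 13.3 kcal/mol. Eight of ten of the 87 steps of its class computed alike show a move between -2.3 kcal/mol and -0.2 kcal/mol, with a median of -1.2 kcal/mol: this step lies inside that span. The barrier at B3LYP/def2-SVP with the class's median added came within 1.1 kcal/mol of the barrier at B3LYP-D3(BJ)/def2-SVP in eight of ten or more of these steps: allow for as much on a next step of the class. On this step itself 15.0 kcal/mol with the median added gives 13.8 kcal/mol, 0.5 kcal/mol from the 13.3 kcal/mol at B3LYP-D3(BJ)/def2-SVP: within that allowance; without the median added the miss is 1.7 kcal/mol; this step is one of the 87 steps counted.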